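Which bonds change in `FC(F)(F)S[C:6]([O:1][CH2:9][CH:3]=[CH2:8])=[S:2]>>FC(F)(F)S[C:6](=[O:1])[S:2][CH2:8][CH:3]=[CH2:9]`, and what does the calculation give for its barrier?

Two bonds are made or broken as drawn: S2-C8 forms and O1-C9 breaks. As drawn, from left to right, this step is a [3,3] rearrangement of an O-allylic thiono compound to the S-allylic thiolo compound, drawn as one step. Look at the reactant. C6 is a thiocarbonyl carbon: it is double-bonded to S2, single-bonded to O1, and also carries a sulfur atom bearing the trifluoromethyl group. O1 holds an allyl chain, in which C9 is the methylene carbon on oxygen, C3 is the inner carbon with its one hydrogen, and C8 is the methylene end of the C3-C8 double bond. Now look at the product. C6 is a carbonyl carbon with O1 as its oxygen, and S2 links C6 to C8. At C6, the C6-O1 bond rises to a double bond and S2-C6 drops to a single bond. In the chain, C3-C8 drops to a single bond and C9-C3 rises to a double bond, leaving C9 as the methylene end. At the saddle point, the reacting atoms form a ring of six atoms, in a chair.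

The geometries are those optimised in the gas phase, and a solvent model enters by single-point energies on them; barriers are told in electronic energy, at B3LYP-D3(BJ)/def2-SVP; barriers are heights above the reactant at its lowest located minimum. This step's barrier stands at 22.1 kcal/mol in the gas phase and at 19.6 kcal/mol in a conductor-like polarizable continuum model of acetonitrile, and the shift is -2.5 kcal/mol. In the class as counted, 367 steps, the shifts centre on a median of -1.6 kcal/mol, with eight of ten inside -2.5 kcal/mol to -0.5 kcal/mol; this step is one of the counted; it lies at the lower edge of that span. If a further step of this class is in question, the class's rule gives that step's barrier in the conductor-like model of acetonitrile as the one in the gas phase less 1.6 kcal/mol, in most cases within 1.1 kcal/mol (so far does the span reach from its median); the margin tells how well the one medium's barrier can stand in for the other's, nothing on the continuum model's accuracy; more than half of the median shift is margin here (1.1 kcal/mol of 1.6 kcal/mol): the direction carries to a further step, the size much less so. With this step's own numbers the rule reads 22.1 kcal/mol less 1.6 kcal/mol, or 20.5 kcal/mol; the barrier computed in the conductor-like model of acetonitrile is 19.6 kcal/mol, so that 0.9 kcal/mol lies between the two, inside the margin; the barrier in the gas phase, left as it is, lies 2.5 kcal/mol from the value computed in the conductor-like model of acetonitrile.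

How often such an estimate holds was counted on some computed cases of the class; for further cases it may hold less often.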